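`C1CC(/[CH:2]=[CH:4]/[CH:6]=[CH:10]\[CH:5]=[CH:1]/[CH:3]=[CH2:9])C1`

The one bond to make is C9-C2, which joins the two ends of the chain in `C1CC(/[CH:2]=[CH:4]/[CH:6]=[CH:10]\[CH:5]=[CH:1]/[CH:3]=[CH2:9])C1>>C1CC([C@@H:2]2[CH2:9]\[CH:3]=[CH:1]/[CH:5]=[CH:10]\[CH:6]=[CH:4]/2)C1`. No bond is cut outright. C9-C3, C1-C5, C10-C6 and C4-C2 each drop to a single bond, and C3-C1, C5-C10 and C6-C4 each rise to a double bond. Four double bonds stand in the open chain and three stand in the product, and the new single bond closes the count. The product is an eight-membered ring, and the four-membered ring that sat at one end of the chain now hangs on C2, one end of the new bond. As drawn, from left to right, this step is an 8 pi electrocyclic ring closure of an octatetraene. The barrier is counted from the lowest conformer of the tetraene; the reactant end of the computed path is a coiled form of the chain that lies above that conformer, so a height counted from that end is smaller and is not the barrier of the reaction.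

If I met a barrier for this closure in a paper, my first question is which level stands behind it. Here the saddle point and the minima on both sides were optimised at B3LYP-D3(BJ)/def2-SVP. Every other level in this account is a single-point energy on those structures, with nothing optimised again. That leaves plain questions for anyone planning around this ring closure. How high is the barrier at the geometry's own level? When the structures go to another level, which way does the number shift, and by how much? Where does the ring land against the open chain at each level? Unless something else is named, an energy here is an electronic energy at B3LYP-D3(BJ)/def2-SVP in the gas phase and a barrier is counted from the reactant at its lowest located minimum.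

Take the shifts one change of name at a time, starting with the level that keeps the basis set of the geometry's own level. In electronic energy in the gas phase, the change from B3LYP-D3(BJ)/def2-SVP to B3LYP/def2-SVP//B3LYP-D3(BJ)/def2-SVP raises the barrier, counted from the reactant at its lowest located minimum, by 6.0 kcal/mol. The next level carries another basis set. In electronic energy in the gas phase, the change from B3LYP-D3(BJ)/def2-SVP to B3LYP/6-31G(d)//B3LYP-D3(BJ)/def2-SVP raises the barrier, counted from the reactant at its lowest located minimum, by 5.6 kcal/mol (this shift includes the effect of dropping the dispersion correction). The third level keeps that second basis set and brings in another functional. In electronic energy in the gas phase, the change from B3LYP-D3(BJ)/def2-SVP to M06-2X/6-31G(d)//B3LYP-D3(BJ)/def2-SVP raises the barrier, counted from the reactant at its lowest located minimum, by 1.7 kcal/mol.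

Now the heights themselves, in the same order, beginning from the level that supplied the structures. For the climb from the open chain, the calculation has a barrier that comes to 11.8 kcal/mol in electronic energy above the reactant at its lowest located minimum at B3LYP-D3(BJ)/def2-SVP in the gas phase. With the basis set kept, the figure is a barrier that comes to 17.8 kcal/mol in electronic energy above the reactant at its lowest located minimum at B3LYP/def2-SVP//B3LYP-D3(BJ)/def2-SVP in the gas phase. The second basis set brings a barrier that comes to 17.4 kcal/mol in electronic energy above the reactant at its lowest located minimum at B3LYP/6-31G(d)//B3LYP-D3(BJ)/def2-SVP in the gas phase. The other functional gives a barrier that comes to 13.5 kcal/mol in electronic energy above the reactant at its lowest located minimum at M06-2X/6-31G(d)//B3LYP-D3(BJ)/def2-SVP in the gas phase.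

That leaves the far end of the path, the ring product set against the open chain. The level that supplied the structures has a reaction energy of -8.7 kcal/mol in electronic energy between the reactant and the product, each at its lowest located minimum at B3LYP-D3(BJ)/def2-SVP in the gas phase. With the basis set kept, the figure is a reaction energy of -3.3 kcal/mol in electronic energy between the reactant and the product, each at its lowest located minimum at B3LYP/def2-SVP//B3LYP-D3(BJ)/def2-SVP in the gas phase. The second basis set brings a reaction energy of -3.1 kcal/mol in electronic energy between the reactant and the product, each at its lowest located minimum at B3LYP/6-31G(d)//B3LYP-D3(BJ)/def2-SVP in the gas phase. The other functional gives a reaction energy of -13.6 kcal/mol in electronic energy between the reactant and the product, each at its lowest located minimum at M06-2X/6-31G(d)//B3LYP-D3(BJ)/def2-SVP in the gas phase.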